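`[CH2:5]=[N+:3]=[N-:8].CC(C)[C:9](C)=[CH2:6]`

Let us begin with what is drawn on the board. Diazomethane, `[CH2:5]=[N+:3]=[N-:8]`, meets a terminal alkene that carries two groups on one carbon, C9, while the other alkene carbon, C6, is a bare methylene end. In `[CH2:6]=[C:9](C)C(C)C`, C9 bears a methyl group and an isopropyl group. In `[CH2:6]=[C:9](C)[N+](=O)[O-]`, C9 bears the same methyl group and a nitro group. The one change we make therefore sits directly on an atom that gains a bond. Two bonds form, C5-C9 and N8-C6, while C9-C6 and C5-N3 each drop to a single bond. The product, drawn for the isopropyl member as `CC(C)C1(C)CN=NC1`, holds a ring of five atoms.

What would we say from these drawings alone? The forecaster reasoned that diazomethane should act as a nucleophilic partner. It reasoned that the barrier would depend mainly on how well the alkene accepts electron density. The forecaster expected the two weakly donating alkyl groups of the isopropyl member to make a poorer partner. The forecaster thought that a nitro group in conjugation with the double bond would make a much stronger acceptor. The forecaster judged that bringing C5 to the nitro-bearing carbon would blunt this advantage but not erase it. The forecaster concluded that the nitro member would have the lower barrier and that the gap would be a clear one.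

We need one convention on the board: energies are given in electronic energy at ωB97M-V/def2-TZVP//B3LYP-D3(BJ)/def2-SVP in the gas phase, unless something else is named, and a barrier is counted from the separated molecules. On the ordering of the two members, the blind forecast that the nitro member would have the lower barrier holds: the barrier in electronic energy above the separated molecules at ωB97M-V/def2-TZVP//B3LYP-D3(BJ)/def2-SVP in the gas phase for the nitro member, 13.1 kcal/mol, is lower than that for the isopropyl member, 19.4 kcal/mol. The blind forecast of 3.0 kcal/mol for the gap by which the nitro member would lie below the other, both barriers taken in electronic energy above the separated molecules at ωB97M-V/def2-TZVP//B3LYP-D3(BJ)/def2-SVP in the gas phase, came out 3.3 kcal/mol too small. Stated from one member to the other, the barrier in electronic energy above the separated molecules at ωB97M-V/def2-TZVP//B3LYP-D3(BJ)/def2-SVP in the gas phase of the isopropyl member lies 6.3 kcal/mol above that of the nitro member.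

Now we look at the two transition states, one bond at a time. By bond order is meant the Wiberg bond order in the IAO basis, at B3LYP-D3(BJ)/def2-SVP. The transition state is early in both members. The change sits on C9, and our questions open at C5-C9, then move to N8-C6 at the other end of the alkene. We take the isopropyl member now: at the transition state of the isopropyl member, C5-C9 and N8-C6 are about equally far along. We turn to the nitro member: N8-C6 and C5-C9 are about equally far along at the transition state of the nitro member. Setting the two side by side on the board, the two members are about the same in the mean share of their change in bond order that the two forming bonds have made, the share of its change in bond order that C5-C9 has made, the share of its change in bond order that N8-C6 has made and the synchronicity, all at the transition state.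

Where does each step end? The reaction energy in electronic energy between the separate, relaxed molecules of the two sides at ωB97M-V/def2-TZVP//B3LYP-D3(BJ)/def2-SVP in the gas phase for the isopropyl member, -37.2 kcal/mol, is higher than that for the nitro member, -38.3 kcal/mol.

We close with the two barriers once more: the barrier in electronic energy above the separated molecules at B3LYP-D3(BJ)/def2-SVP in the gas phase for the isopropyl member, 15.9 kcal/mol, is higher than that for the nitro member, 9.6 kcal/mol.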